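`CC(C)[C:4]([CH-:3][N+:5](C)=[CH2:7])=[C:8](C)[CH3:1]>>CC(C)/[C:4](=[CH:3]/[N:5](C)[CH3:7])[C:8](C)=[CH2:1]`

`CC(=O)[C:4]([CH-:3][N+:5](C)=[CH2:7])=[C:8](C)[CH3:1]>>CC(=O)/[C:4](=[CH:3]/[N:5](C)[CH3:7])[C:8](C)=[CH2:1]`

The two reactions drawn here belong to one class: read from left to right, each is a [1,6] shift of hydrogen from a methyl group, cis to the dipole on the far carbon of the vinyl group, to the methylene end of a vinyl azomethine ylide, giving an N-methyl-1-aminodiene.

Common to both reactions is everything but one group. In the isopropyl member and in the acetyl member alike, the reactant is an open-chain ylide: C3 carries the formal negative charge, N5 the formal positive charge, and N5 bears a methyl group and is doubly bonded to the methylene carbon C7. C3 is joined to C4, and C4 is doubly bonded to C8, which bears two methyl groups, one of them C1. The same change takes place in each: H1-C7 forms and H1-C1 breaks, with H1 passing from C1 to C7. As drawn, C1-C8 rises to a double bond and C4-C3 rises to a double bond, while C8-C4 drops to a single bond and N5-C7 drops to a single bond. The one group that differs stands on C4: an isopropyl group in the isopropyl member and an acetyl group, bound through its carbonyl carbon, in the acetyl member. C4 gains and loses no bond as drawn; it lies next to C3 and C8, two bonds from C1 and three bonds from C7. Each product is a neutral open-chain diene with a dimethylamino group on C3, a terminal methylene at C1, and its member's group still on C4.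

For either member a barrier is the height above the reactant at its lowest located minimum; each structure is the one optimised at B3LYP-D3(BJ)/def2-SVP, whatever the level of its energy; two barriers that lie 1.0 kcal/mol or less apart count as too close to call; the kind of energy and the medium stay the same throughout: electronic energy, in the gas phase.

The isopropyl member comes to a barrier of 4.0 kcal/mol at B3LYP-D3(BJ)/def2-SVP, the acetyl member to one of 2.8 kcal/mol; the acetyl member's is the lower by 1.2 kcal/mol.

For the isopropyl member the barrier at ωB97M-V/def2-TZVP is 7.6 kcal/mol, for the acetyl member it is 7.2 kcal/mol, a gap of 0.4 kcal/mol: too close to call.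

Going from B3LYP-D3(BJ)/def2-SVP to ωB97M-V/def2-TZVP, the barrier of the isopropyl member moves by +3.6 kcal/mol, that of the acetyl member by +4.4 kcal/mol; the gap, the acetyl member's barrier less the isopropyl member's, goes from -1.2 kcal/mol to -0.4 kcal/mol: a move of 0.8 kcal/mol.

With 58 pairs of 63 reactions of this class counted, a single barrier moves by a median of 2.3 kcal/mol, the gap of a pair by a median of 0.3 kcal/mol, signs left aside; eight of ten gaps stay within 0.6 kcal/mol; taken over the 32 pairs whose gap is called at B3LYP-D3(BJ)/def2-SVP: the same order at ωB97M-V/def2-TZVP in 29, the other order in none, too close to call in 3; the class's count takes in this pair too.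

Should a further pair of this class come up, the gap at ωB97M-V/def2-TZVP is usually found within 0.6 kcal/mol of the gap at B3LYP-D3(BJ)/def2-SVP; a single barrier is another matter: its median move, 2.3 kcal/mol, is at least twice the gap's, 0.3 kcal/mol; what is counted is what the change of level does to a pair's gap, not the error of either level.

The gap of this pair moves by 0.8 kcal/mol, which lies beyond the 0.6 kcal/mol that covers eight cases of ten; the order of the two is called at B3LYP-D3(BJ)/def2-SVP and too close to call at ωB97M-V/def2-TZVP.

How often such an estimate holds was counted on some computed cases of the class; for further cases it may hold less often.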